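`n1([C@H:9]2O[C@]3(CO)[C@H]([C@H]2OCC3)O)c2nc([nH]c(=O)c2nc1)N.C1([N:2](C(=O)c2c1cccc2)[O:3])=O`

On the substrate, C9 carries one hydrogen, H9. Its other neighbours are a ring oxygen, a ring nitrogen of the guanine base and a ring carbon that bears an ether oxygen. On the phthalimide oxyl, O3 sits on N2, and N2 stands between the two carbonyl groups of the imide ring. O3 bears no hydrogen and is drawn as the radical centre.

The reaction as drawn is `n1([C@H:9]2O[C@]3(CO)[C@H]([C@H]2OCC3)O)c2nc([nH]c(=O)c2nc1)N.C1([N:2](C(=O)c2c1cccc2)[O:3])=O>>C1C[C@@]2(CO)[C@H]([C@@H](O1)[C:9](O2)n1c2nc(N)[nH]c(c2nc1)=O)O.[OH:3][N:2]1C(=O)c2c(C1=O)cccc2`.

C9-H9 breaks and H9-O3 forms. As drawn, the step is a hydrogen atom transfer to the phthalimide N-oxyl radical. In the product, O3 carries the former H9 as a hydroxyl group, and C9 is the radical centre, with the ring oxygen and the ring nitrogen of the base as its neighbours. N2-O3 is drawn as a single bond on both sides.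

Three questions are open from the drawing. How far has H9 moved from C9 at the transition state, and how close has it come to O3? Does the bond next door, N2-O3, keep its length? And how high does the barrier lie?

The substrate has C9-H9 at 1.09 Å at the path's start. At the transition state H9 stands between C9 and O3, with an H9-O3 distance of 1.24 Å and C9-H9 at 1.31 Å at the saddle point. The hydroxyl group of the product has H9-O3 measuring 0.98 Å at the path's end.

Now the neighbouring bond on the oxyl. The calculation finds N2-O3 at 1.25 Å at the path's reactant end, N2-O3 measuring 1.33 Å at the saddle point and N2-O3 measuring 1.36 Å at the path's product end.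

That leaves the energy, and here the measure is gas-phase free energy (298 K, 1 atm, low modes treated after Grimme), from the complex of both partners. Both energies and geometries come from a neural network potential, OrbMol v2. The potential approximates ωB97M-V/def2-TZVPD. Every electronic energy carries a correction from a small network taught on like steps at the potential's target DFT level. For this transfer of H9 the calculation arrives at a barrier of 18.1 kcal/mol. Only one starting arrangement and conformer of the partners was followed.

Where does the step finish? The computed balance between the two sides is a reaction energy that comes to 8.0 kcal/mol between the path's two minima, with the products still together as one complex. Thermal terms were taken from the uncorrected potential.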